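The question: which bonds does the step `C[C:7](C)=[S+:9][O-:8].CC[C:3]#[CH:1]>>CC[C:3]1=[CH:1][C:7](C)(C)[S:9][O:8]1` make and break, and how does this step stand within its class? As drawn, from left to right, this step is a 1,3-dipolar cycloaddition of a sulfine (a thiocarbonyl oxide) to an alkyne. C7-C1 and O8-C3 are the bonds to be made, and no drawn bond is lost outright. C7-S9 drops to a single bond. C1-C3, a triple bond on the left, is a double bond on the right. The left side holds two molecules. The sulfine `C[C:7](C)=[S+:9][O-:8]` has C7 doubly bonded to S9, with two methyl groups on C7; S9 carries the positive formal charge and O8, bonded to S9, the negative one. The alkyne `[CH:1]#[C:3]CC` is terminal: C1 bears one hydrogen, and C3 bears an ethyl group. The right side is one neutral molecule, `CCC1=CC(C)(C)SO1`, whose five-membered ring contains sulfur and oxygen as neighbours. Electronic energies in the gas phase are used throughout; a reaction energy is the difference between the separate, relaxed molecules of the two sides; the two levels differ in how the energy is computed, not in the structures: the geometries are those of B3LYP-D3(BJ)/def2-SVP. The reaction energy of this step is -60.4 kcal/mol at B3LYP-D3(BJ)/def2-SVP, -49.2 kcal/mol at ωB97M-V/def2-TZVP; the shift is +11.2 kcal/mol. Among the 679 steps counted for this class, the median shift is +11.6 kcal/mol, with eight of ten between +9.0 kcal/mol and +13.7 kcal/mol; this step is among those counted and lies inside that span. On a further step of the class, the reaction energy at ωB97M-V/def2-TZVP is estimated as the one at B3LYP-D3(BJ)/def2-SVP plus 11.6 kcal/mol, give or take 2.6 kcal/mol, that span's farthest reach from its median; the margin is on the shift between the two levels alone, not on how accurate either level is. Applied to this step, the rule turns -60.4 kcal/mol into -48.8 kcal/mol (plus 11.6 kcal/mol); the calculation at ωB97M-V/def2-TZVP has -49.2 kcal/mol; the difference, 0.4 kcal/mol, is inside the margin.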